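Which number do I quote when someone asks for the barrier of this step?

Start with what is drawn, before any energy: `N#CC/[C:3](=[CH:2]\CCCC[CH:8]=[CH2:4])[CH:9]=[CH2:1]>>N#CC[C:3]1=[CH:9][CH2:1][CH2:4][C@@H:8]2CCCC[C@@H:2]21`. On the left, C3 carries a cyanomethyl group and stands between C2 and C9. C9 is doubly bonded to the methylene end C1. C2 holds a chain of four methylene groups that runs to C8, and C8 is doubly bonded to the methylene end C4.

As drawn, from left to right, this step is an intramolecular Diels-Alder reaction.

C2-C8 forms and C1-C4 forms. C3-C9 rises to a double bond, C2-C3 drops to a single bond, C9-C1 drops to a single bond and C8-C4 drops to a single bond. The product as drawn holds two fused six-membered rings. The transition state on this path is cis.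

What might one anticipate from that alone? A blind forecaster reasoned that the cyanomethyl group would polarise the conjugated double bonds only mildly. It judged the terminal alkene unactivated, and it expected the cis path to pay an extra cost for its tether. The forecaster reasoned that trading two pi bonds for two sigma bonds would release energy, and that the new ring and the cis fusion would take some of it back.

Now for your question. One saddle point can carry several correct barriers, so we must fix a convention. To begin, here the level is ωB97M-V/def2-TZVP//B3LYP-D3(BJ)/def2-SVP in the gas phase, energies are told in electronic energy and a barrier is measured from the reactant at its lowest located minimum, save where something else is named. On that footing, the saddle point stands at a barrier of 26.2 kcal/mol in electronic energy above the reactant at its lowest located minimum at ωB97M-V/def2-TZVP//B3LYP-D3(BJ)/def2-SVP in the gas phase.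

The blind forecast of 27.0 kcal/mol for the barrier in electronic energy above the reactant at its lowest located minimum at ωB97M-V/def2-TZVP//B3LYP-D3(BJ)/def2-SVP in the gas phase turned out 0.8 kcal/mol too high, which counts as a hit.

Next we walk through the kinds of energy. Zero-point energy is the vibrational energy that a molecule retains even in its lowest state. With that term included, the climb comes to a barrier of 27.2 kcal/mol in electronic energy with zero-point energy above the reactant at its lowest located minimum at ωB97M-V/def2-TZVP//B3LYP-D3(BJ)/def2-SVP in the gas phase. Enthalpy brings a barrier of 25.7 kcal/mol in enthalpy above the reactant at its lowest located minimum at ωB97M-V/def2-TZVP//B3LYP-D3(BJ)/def2-SVP in the gas phase. Free energy comes next, with a barrier of 31.0 kcal/mol in free energy (harmonic, 1 atm) above the reactant at its lowest located minimum at ωB97M-V/def2-TZVP//B3LYP-D3(BJ)/def2-SVP in the gas phase. Under the other standard state, the figure is a barrier of 31.0 kcal/mol in free energy (harmonic, 1 M) above the reactant at its lowest located minimum at ωB97M-V/def2-TZVP//B3LYP-D3(BJ)/def2-SVP in the gas phase. The treatment of the low modes yields a barrier of 29.5 kcal/mol in free energy (low modes after Grimme, 1 atm) above the reactant at its lowest located minimum at ωB97M-V/def2-TZVP//B3LYP-D3(BJ)/def2-SVP in the gas phase. Its counterpart under the other standard state is a barrier of 29.5 kcal/mol in free energy (low modes after Grimme, 1 M) above the reactant at its lowest located minimum at ωB97M-V/def2-TZVP//B3LYP-D3(BJ)/def2-SVP in the gas phase.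

From where is all this counted? So far the zero has been the reactant at its lowest located minimum. The path itself starts from a minimum of its own, and that start yields a barrier of 19.6 kcal/mol in electronic energy above the minimum at the reactant end of the path at ωB97M-V/def2-TZVP//B3LYP-D3(BJ)/def2-SVP in the gas phase.

Finally, where does the step lead?

The path has a -42.1 kcal/mol reaction energy in electronic energy between the minima at the two ends of the path at B3LYP-D3(BJ)/def2-SVP in the gas phase.

The step shows a -44.2 kcal/mol reaction energy in electronic energy between the minima at the two ends of the path at ωB97M-V/def2-TZVP//B3LYP-D3(BJ)/def2-SVP in the gas phase.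

The calculation reports a -44.5 kcal/mol reaction energy in electronic energy between the reactant and the product, each at its lowest located minimum at ωB97M-V/def2-TZVP//B3LYP-D3(BJ)/def2-SVP in the gas phase.

The blind forecast of -38.0 kcal/mol for the reaction energy in electronic energy between the reactant and the product, each at its lowest located minimum at ωB97M-V/def2-TZVP//B3LYP-D3(BJ)/def2-SVP in the gas phase turned out 6.5 kcal/mol too high.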